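Let us start with what is drawn on the board. The diene `[CH2:5]=[CH:1]/[CH:9]=[CH:6]/F` carries a fluorine on its terminus C6, and its other terminus, C5, is a plain methylene end. The alkene partner `O=C/[CH:4]=[CH:2]/C(F)(F)F` has the aldehyde group on C4 and the trifluoromethyl group on C2. C5-C2 forms and C6-C4 forms, so a cyclohexene is made: `O=C[C@H:4]1[C@H:2](C(F)(F)F)[CH2:5][CH:1]=[CH:9][C@@H:6]1F`. In it, the fluorine-bearing carbon sits next to the aldehyde-bearing carbon. C1-C9 rises to a double bond, while C5-C1, C9-C6 and C2-C4 each drop to a single bond. At the saddle point the reacting atoms form a ring of six atoms, on the exo path with the aldehyde's carbonyl group s-cis to the reacting C2-C4 double bond.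

What would one say about the energies from these drawings alone? The forecaster reasoned that the aldehyde and the trifluoromethyl group both pull electrons out of the alkene, and that this should bring the barrier down against a plain alkene. It thought the fluorine on C6 would do little to help the diene, and it expected some repulsion between that fluorine and the carbonyl oxygen. The forecaster judged that the exo arrangement should cost a bit extra. For the reaction energy, the forecaster argued that trading two pi bonds for two sigma bonds should release a lot of energy, and that neighbouring substituents on the ring would take some of it back.

Now we need a convention: barriers are counted from the separated molecules; unless something else is named they are given in electronic energy, in the gas phase, at ωB97M-V/def2-TZVP//B3LYP-D3(BJ)/def2-SVP. For our saddle point the calculation gives a barrier of 13.8 kcal/mol in electronic energy above the separated molecules at ωB97M-V/def2-TZVP//B3LYP-D3(BJ)/def2-SVP in the gas phase. On the height of the climb: the blind forecast of 22.0 kcal/mol for the barrier in electronic energy above the separated molecules at ωB97M-V/def2-TZVP//B3LYP-D3(BJ)/def2-SVP in the gas phase lies 8.2 kcal/mol over the calculated value. The blind forecast of -35.0 kcal/mol for the reaction energy in electronic energy between the separate, relaxed molecules of the two sides at ωB97M-V/def2-TZVP//B3LYP-D3(BJ)/def2-SVP in the gas phase lies 13.5 kcal/mol over the calculated value.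

Next we walk through the kinds of energy. With vibrations in their ground states we get a barrier of 15.7 kcal/mol in electronic energy with zero-point energy above the separated molecules at ωB97M-V/def2-TZVP//B3LYP-D3(BJ)/def2-SVP in the gas phase. The thermal step brings us to a barrier of 14.8 kcal/mol in enthalpy above the separated molecules at ωB97M-V/def2-TZVP//B3LYP-D3(BJ)/def2-SVP in the gas phase. Then comes a barrier of 29.4 kcal/mol in free energy (harmonic, 1 atm) above the separated molecules at ωB97M-V/def2-TZVP//B3LYP-D3(BJ)/def2-SVP in the gas phase. The treatment after Grimme lets each vibration's entropy lie between that of a harmonic oscillator and that of a free rotor, closer to the rotor the softer the vibration, while zero-point energy and enthalpy stay harmonic. With it we write down a barrier of 29.9 kcal/mol in free energy (low modes after Grimme, 1 atm) above the separated molecules at ωB97M-V/def2-TZVP//B3LYP-D3(BJ)/def2-SVP in the gas phase. Changing the standard state leaves us with a barrier of 28.0 kcal/mol in free energy (low modes after Grimme, 1 M) above the separated molecules at ωB97M-V/def2-TZVP//B3LYP-D3(BJ)/def2-SVP in the gas phase.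

We keep the geometries and change the level: the barrier in electronic energy above the separated molecules in the gas phase, always with the saddle point and the minima on both sides as optimised at B3LYP-D3(BJ)/def2-SVP, comes to 5.7 kcal/mol at B3LYP-D3(BJ)/def2-SVP, 7.8 kcal/mol at M06-2X/6-31G(d), 4.2 kcal/mol at PBE0-D3(BJ)/def2-SVP, 9.6 kcal/mol at ωB97X-D/def2-SVP and 13.8 kcal/mol at ωB97M-V/def2-TZVP. Against the geometry's own level, in electronic energy in the gas phase, the change from B3LYP-D3(BJ)/def2-SVP to PBE0-D3(BJ)/def2-SVP//B3LYP-D3(BJ)/def2-SVP lowers the barrier, counted from the separated molecules, by 1.5 kcal/mol. Likewise, in electronic energy in the gas phase, the change from B3LYP-D3(BJ)/def2-SVP to ωB97X-D/def2-SVP//B3LYP-D3(BJ)/def2-SVP raises the barrier, counted from the separated molecules, by 3.9 kcal/mol.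

The medium comes at the end of our list. For the polar continuum, going from the gas phase to a conductor-like polarizable continuum model of acetonitrile at B3LYP-D3(BJ)/def2-SVP, in electronic energy, raises the barrier, counted from the separated molecules, by 1.3 kcal/mol. For the other solvent, going from the gas phase to the SMD (solvation model based on density) continuum model of toluene at B3LYP-D3(BJ)/def2-SVP, in electronic energy, moves the barrier, counted from the separated molecules, by 0.7 kcal/mol, which counts as about the same.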